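`COC[C:7]([C-:8](C#N)[N+:6](C(C)C)=[CH2:2])=[O:1]`

A: One bond has to be made, C2-O1, and none has to be broken: `COC[C:7]([C-:8](C#N)[N+:6](C(C)C)=[CH2:2])=[O:1]>>COC[C:7]1=[C:8](C#N)[N:6](C(C)C)[CH2:2][O:1]1`.

B: Walk me through the left side, atom by atom.

A: C2 is a methylene end, doubly bonded to N6. N6 also carries the isopropyl group and C8, and it bears the positive formal charge. C8 bears the negative formal charge, and its other two neighbours are the cyano group and C7. C7 holds the methoxymethyl group and is doubly bonded to O1.

B: So C2 and O1 are the ends of a chain that runs through N6, C8 and C7. Now the right side.

A: The product has a five-membered ring and no formal charges. Its ring atoms run O1, C7, C8, N6, C2. N6-C2 drops to a single bond, C7-O1 drops to a single bond, and C8-C7 rises to a double bond. The cyano group stays on C8, the isopropyl group on N6 and the methoxymethyl group on C7. The step drawn here, read from left to right, is a ring closure of an acyl azomethine ylide to a 4-oxazoline.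

B: Then the bond to watch along the path is C2-O1. Give me the terms of the calculation.

A: Here the level is B3LYP-D3(BJ)/def2-SVP in the gas phase, energies are told in electronic energy and a barrier is measured from the minimum at the reactant end of the path, save where something else is named. By bond order is meant the Wiberg bond order in the IAO basis. The path has a single stage. The distance from C2 to O1 is the thing to read: once 2% of the stretch of the path in which the bonds change lies behind, the electronic energy at B3LYP-D3(BJ)/def2-SVP in the gas phase has come to 4.6 kcal/mol above the minimum at the reactant end of the path; C2-O1 measures 2.43 Å (bond order 0.15).

B: Where does the transition state lie?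

A: The transition state is reached at 49% of the stretch of the path in which the bonds change.

B: How high is it?

A: The calculation puts the climb at a 6.6 kcal/mol barrier in electronic energy above the minimum at the reactant end of the path at B3LYP-D3(BJ)/def2-SVP in the gas phase. Beside it stands a 5.1 kcal/mol barrier in electronic energy above the minimum at the reactant end of the path at ωB97M-V/def2-TZVP//B3LYP-D3(BJ)/def2-SVP in the gas phase.

B: Take C2 and O1 at that saddle point.

A: Read C2-O1 again: once 49% of the stretch of the path in which the bonds change lies behind, the electronic energy at B3LYP-D3(BJ)/def2-SVP in the gas phase has come to 6.6 kcal/mol above the minimum at the reactant end of the path; C2-O1 measures 2.01 Å (bond order 0.38). At 49% of that stretch the path is not yet at its end: the energy there lies 10.6 kcal/mol above the minimum at the product end of the path. For the step itself, the calculation has a -4.0 kcal/mol reaction energy in electronic energy between the minima at the two ends of the path at B3LYP-D3(BJ)/def2-SVP in the gas phase.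

B: Is the transition state early or late, judged by the forming bond?

A: Early or late is judged here by the bond order: the forming bond has come 36% of its way at the transition state (early under 40%, late over 60%), which makes it early; the place on the way, in per cent of the stretch, is a second measure.

B: And where along the stretch has C2-O1 reached the midpoint of its change?

A: C2-O1 has made half of its change by 61% of the stretch of the path in which the bonds change.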